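`C/[N:6]=[N+:5](\C)[N-:4]C.C/[CH:8]=[CH:7]\C>>C[N:6]1[N:5](C)[N:4](C)[C@H:7](C)[C@@H:8]1C`

`C/[N:6]=[N+:5](\C)[N-:4]C(=O)C(F)(F)F.C/[CH:8]=[CH:7]\C>>C[N:6]1[N:5](C)[N:4](C(=O)C(F)(F)F)[C@H:7](C)[C@@H:8]1C`

The two reactions shown share their class: either one, taken from left to right as drawn, is a 1,3-dipolar cycloaddition of an azimine to an alkene.

Both members start from the same alkene, whose double bond joins C7 and C8, each of these carbons bearing a methyl group and a hydrogen. Both also start from an azimine with the same chain of three nitrogens: N6 carries a methyl group and is drawn doubly bonded to N5; N5 carries a methyl group and a formal positive charge and is singly bonded to N4; N4 bears a formal negative charge. On the right-hand side of each reaction stands a single molecule, a saturated ring of five atoms, N6, N5, N4, C7 and C8, with no formal charges. Two bonds stand there that the left-hand side lacks: N6-C8 forms, and N4-C7 forms. N6-N5 drops to a single bond, and C8-C7 drops to a single bond. The one group that differs lies on N4. In the methyl member, N4 bears a methyl group; in the trifluoroacetyl member, N4 bears a trifluoroacetyl group, attached through its carbonyl carbon, with the three fluorines on the carbon beyond it. On both sides of each reaction that group stands directly on N4, an atom of the new N4-C7 bond: on the left-hand side N4 is the charged end of the azimine, on the right-hand side a ring atom bonded to N5 and C7.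

Structures are not part of the comparison: reactants and products are the gas-phase ones in both media; neither the kind of energy nor the level changes: each number is an electronic reaction energy at B3LYP-D3(BJ)/def2-SVP; reaction energies are ranked with their signs, the more negative being the lower, and not ranked at 1.0 kcal/mol or less apart; either member's reaction energy is a difference between the separate, relaxed molecules of the two sides: right-hand side less left-hand side.

In the gas phase, -31.0 kcal/mol is computed as the reaction energy of the methyl member, -43.4 kcal/mol as that of the trifluoroacetyl member; the trifluoroacetyl member's reaction energy is the lower of the two, by 12.4 kcal/mol.

Taken in a conductor-like polarizable continuum model of acetonitrile, the reaction energy is -27.3 kcal/mol in the methyl member's case and -37.5 kcal/mol in the trifluoroacetyl member's: the trifluoroacetyl member is lower in reaction energy by 10.2 kcal/mol.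

The difference, the trifluoroacetyl member's reaction energy less the methyl member's, is itself a reaction energy: that of a formal exchange, the trifluoroacetyl member's reaction run forwards and the methyl member's run backwards.

Between the gas phase and the conductor-like model of acetonitrile the shifts in reaction energy are +3.7 kcal/mol for the methyl member, +5.9 kcal/mol for the trifluoroacetyl member; the difference was -12.4 kcal/mol and becomes -10.2 kcal/mol: a change of 2.2 kcal/mol.

For 289 pairs from 214 reactions of the class, the median shift of a reaction energy is 6.1 kcal/mol in size, the median change of a difference 1.0 kcal/mol; eight in ten differences change by 1.7 kcal/mol or less; a lower member is named in the gas phase in 224 pairs; in the conductor-like model of acetonitrile that member stays lower in 193, gives way in 1, and the call is too close in 30; this pair was itself counted.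

If a further pair from the class is to be judged, no correction is applied: the difference in the gas phase is taken over in the conductor-like model of acetonitrile, and eight times out of ten that misses by 1.7 kcal/mol or less; in 193 of the 224 ranked pairs the lower member stays the same; single reaction energies are shifted at least twice as much, 6.1 kcal/mol against 1.0 kcal/mol in the median; what is measured is the change of medium, not the error of the continuum model.

For this pair the rule is off by 2.2 kcal/mol, a miss outside the 1.7 kcal/mol that covers eight pairs in ten; the trifluoroacetyl member stays the lower member, in the gas phase and in the conductor-like model of acetonitrile.

How often such an estimate holds was counted on some computed cases of the class; for further cases it may hold less often.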